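To the forecaster, the two drawn molecules called for a cycloaddition in which both new carbon-carbon bonds would close within one transition state. Here partner A is `Cl[c:1]1[cH:8][cH:2][cH:3]o1`, which bears C1, C2, C3 and C8, and partner B is `[CH2:5]=[CH:7]C=O`, which bears C5 and C7. As drawn, C1 carries the chlorine and sits next to the ring oxygen, C3 is the unsubstituted carbon on the other side of that oxygen, C5 is the methylene end of the alkene, and C7 carries the aldehyde group. The bonds C1-C5 and C3-C7 form, and the ring oxygen becomes the bridge of the bicyclic product `O=C[C@H]1C[C@@]2(Cl)C=C[C@@H]1O2`.

The forecaster reasoned that the aldehyde group would leave the alkene short of electrons, with the methylene carbon as its best accepting site. It therefore expected the bond to that carbon to be the shorter of the two at the saddle point. The forecaster thought that two things would temper the difference. The chlorine on C1 was thought to be able to steady positive character there if that bond should lag. The forecaster also argued that the unsubstituted ring terminus would be the better nucleophile, yet would meet the poorer electrophilic carbon. On both counts it expected an uneven pair of lengths that should stop short of a lopsided one.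

The forecaster reasoned that the oxygen-containing ring would give up its cyclic stabilisation in the reaction. It expected a transition state roughly midway along the path. For the barrier, the forecaster pictured an electronic climb to which the cost of bringing two molecules together would be added, and it thought that the chlorine would add a further amount.

The geometry comes before the energies. The reacting atoms form a ring of six atoms at the saddle point, which is endo, with the aldehyde's carbonyl group s-cis to the reacting double bond beside it, and the optimised structure has C1-C5 at 1.92 Å at the transition state. On this distance, the forecast of 2.20 Å for C1-C5 is 0.28 Å longer than the calculated value. The second contact is found with C3-C7 at 2.47 Å. The forecast of 2.42 Å for C3-C7 is 0.05 Å shorter than the calculated value and counts as a hit.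

How far have the two bonds come in electronic terms? As a convention, the charges are IAO charges and the bond orders are of Wiberg's kind, in the IAO basis, at B3LYP-D3(BJ)/def2-SVP. By that measure, C1-C5 has made 56% of its change in bond order at the transition state, while C3-C7 has made 27% of its change in bond order. The motion across the saddle point has a single imaginary frequency of 474i cm-1, and C1-C5 makes up 81% of the stretching of the two forming bonds in the imaginary mode. For the pair as a whole, on average the two forming bonds stand at 41% of their change in bond order at the transition state. As to where the saddle point lies on the path, the blind forecast that the transition state would be central holds: this is a central transition state.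

The charge shift between the molecules is also available: partner A has given up 0.18 e of charge at the transition state.

Energies remain, and for these energies are given in free energy (harmonic, 1 M) at B3LYP-D3(BJ)/def2-TZVP//B3LYP-D3(BJ)/def2-SVP in the gas phase, unless something else is named, and a barrier is counted from the separated molecules. A decomposition of the electronic climb is at hand: the 20.0 kcal/mol of electronic energy to distort partner A, the 12.5 kcal/mol of electronic energy to distort partner B and the electronic interaction energy of -19.6 kcal/mol between them add up to the barrier of 12.9 kcal/mol in electronic energy above the separated molecules at B3LYP-D3(BJ)/def2-SVP in the gas phase. The reaction as a whole comes out with a 9.3 kcal/mol reaction energy in free energy (harmonic, 1 M) between the separate, relaxed molecules of the two sides at B3LYP-D3(BJ)/def2-TZVP//B3LYP-D3(BJ)/def2-SVP in the gas phase. The calculation finds a 29.4 kcal/mol barrier in free energy (harmonic, 1 M) above the separated molecules at B3LYP-D3(BJ)/def2-TZVP//B3LYP-D3(BJ)/def2-SVP in the gas phase. Against that figure, the blind forecast of 28.0 kcal/mol for the barrier in free energy (harmonic, 1 M) above the separated molecules at B3LYP-D3(BJ)/def2-TZVP//B3LYP-D3(BJ)/def2-SVP in the gas phase lies 1.4 kcal/mol under the calculated value and counts as a hit. For steps of this kind the more reliable ωB97M-V/def2-TZVP puts the reaction energy about 10 kcal/mol lower than B3LYP-D3(BJ)/def2-TZVP does, which would make it about -1 kcal/mol in free energy for this step.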